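Which of all the numbers I see is the barrier of this step?

Look first at the groups on the reacting atoms in `CC(=O)C[S:7]C.[CH3:1][Br:8]>>CC(=O)C[S@@+:7](C)[CH3:1].[Br-:8]`. Sulfur S7 bears a methyl group and a methylene group, and that methylene is joined to a ketone carbonyl. In the other molecule, C1 carries three hydrogens and Br8. On the right of the arrow, S7 carries three carbons and a formal positive charge, and Br8 stands alone as an anion. The bond S7-C1 forms, and the bond C1-Br8 breaks.

As drawn, from left to right, this step is a bimolecular alkylation of a sulfide by an alkyl halide to a sulfonium salt.

Now let us see what someone might conclude from the drawing alone. The forecaster reasoned that the ketone carbonyl would pull electron density from S7. It reasoned that this would weaken the sulfur as a nucleophile and destabilize the positive charge on S7. The forecaster expected the step itself to be facile at a methyl carbon with a good leaving group. The forecaster thought that charge separation from two neutral molecules would still cost energy in a polar continuum. It expected a barrier a bit above that of a simple dialkyl sulfide. The forecaster assumed that the carbon-sulfur bond formed would roughly balance the carbon-bromine bond broken. It expected solvation of the two ions in the continuum to tip the balance slightly downhill. It thought that the acetonyl group would erode some of that gain.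

Before we quote anything, we have to fix what a number refers to. Energies are given in electronic energy at ωB97M-V/def2-TZVP//B3LYP-D3(BJ)/ma-def2-SVP (with p functions on hydrogen) in a conductor-like polarizable continuum model of acetonitrile, unless something else is named, and a barrier is counted from the separated molecules; the geometries were optimised in that medium too.

The calculation finds a barrier in electronic energy above the separated molecules at ωB97M-V/def2-TZVP//B3LYP-D3(BJ)/ma-def2-SVP (with p functions on hydrogen) in a conductor-like polarizable continuum model of acetonitrile that comes to 19.2 kcal/mol. The blind forecast of 23.0 kcal/mol for the barrier in electronic energy above the separated molecules at ωB97M-V/def2-TZVP//B3LYP-D3(BJ)/ma-def2-SVP (with p functions on hydrogen) in a conductor-like polarizable continuum model of acetonitrile came out 3.8 kcal/mol too high.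

That is one correct answer to your question, but the same saddle point carries others, so let us walk through the kinds of energy one at a time. With zero-point energy included, the step has a barrier in electronic energy with zero-point energy above the separated molecules at ωB97M-V/def2-TZVP//B3LYP-D3(BJ)/ma-def2-SVP (with p functions on hydrogen) in a conductor-like polarizable continuum model of acetonitrile that comes to 19.8 kcal/mol. Next in line is a barrier in enthalpy above the separated molecules at ωB97M-V/def2-TZVP//B3LYP-D3(BJ)/ma-def2-SVP (with p functions on hydrogen) in a conductor-like polarizable continuum model of acetonitrile that comes to 19.8 kcal/mol.

The next quantity is the one that enters a rate constant.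

The harmonic treatment yields a barrier in free energy (harmonic, 1 atm) above the separated molecules at ωB97M-V/def2-TZVP//B3LYP-D3(BJ)/ma-def2-SVP (with p functions on hydrogen) in a conductor-like polarizable continuum model of acetonitrile that comes to 29.4 kcal/mol. The same step can be followed at the geometry's own level, where going from electronic energy to free energy (harmonic, 1 atm) at B3LYP-D3(BJ)/ma-def2-SVP (with p functions on hydrogen) in a conductor-like polarizable continuum model of acetonitrile raises the barrier, counted from the separated molecules, by 10.2 kcal/mol. Back at the reference level, the treatment of the low modes brings a barrier in free energy (low modes after Grimme, 1 atm) above the separated molecules at ωB97M-V/def2-TZVP//B3LYP-D3(BJ)/ma-def2-SVP (with p functions on hydrogen) in a conductor-like polarizable continuum model of acetonitrile that comes to 30.4 kcal/mol. A change of standard state brings a barrier in free energy (harmonic, 1 M) above the separated molecules at ωB97M-V/def2-TZVP//B3LYP-D3(BJ)/ma-def2-SVP (with p functions on hydrogen) in a conductor-like polarizable continuum model of acetonitrile that comes to 27.5 kcal/mol. Applying both changes brings a barrier in free energy (low modes after Grimme, 1 M) above the separated molecules at ωB97M-V/def2-TZVP//B3LYP-D3(BJ)/ma-def2-SVP (with p functions on hydrogen) in a conductor-like polarizable continuum model of acetonitrile that comes to 28.5 kcal/mol.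

So the kind of energy is one choice you must name. The functional is another, and here the structures stay fixed while only the energy evaluation varies. On the geometries optimised at B3LYP-D3(BJ)/ma-def2-SVP (with p functions on hydrogen), the saddle point's and those of the minima on both sides, the barrier in electronic energy above the separated molecules in a conductor-like polarizable continuum model of acetonitrile comes to 12.9 kcal/mol at B3LYP-D3(BJ)/ma-def2-SVP (with p functions on hydrogen), 18.7 kcal/mol at M06-2X/def2-TZVP, 15.5 kcal/mol at PBE0-D3(BJ)/def2-TZVP and 19.2 kcal/mol at ωB97M-V/def2-TZVP.

The medium is the last thing to vary. Going from the gas phase to a conductor-like polarizable continuum model of dichloromethane at B3LYP-D3(BJ)/ma-def2-SVP (with p functions on hydrogen), both on the geometries optimised in a conductor-like polarizable continuum model of acetonitrile, in electronic energy, lowers the barrier, counted from the separated molecules, by 9.4 kcal/mol. Next, going from the gas phase to a conductor-like polarizable continuum model of acetonitrile at B3LYP-D3(BJ)/ma-def2-SVP (with p functions on hydrogen), both on the geometries optimised in a conductor-like polarizable continuum model of acetonitrile, in electronic energy, lowers the barrier, counted from the separated molecules, by 10.7 kcal/mol. And for the third continuum, going from the gas phase to a conductor-like polarizable continuum model of water at B3LYP-D3(BJ)/ma-def2-SVP (with p functions on hydrogen), both on the geometries optimised in a conductor-like polarizable continuum model of acetonitrile, in electronic energy, lowers the barrier, counted from the separated molecules, by 10.9 kcal/mol.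

Where does the step lead once the saddle point is passed? The path ends with a reaction energy in electronic energy between the minima at the two ends of the path at ωB97M-V/def2-TZVP//B3LYP-D3(BJ)/ma-def2-SVP (with p functions on hydrogen) in a conductor-like polarizable continuum model of acetonitrile that comes to -8.6 kcal/mol. The geometry's own functional gives a reaction energy in electronic energy between the minima at the two ends of the path at B3LYP-D3(BJ)/ma-def2-SVP (with p functions on hydrogen) in a conductor-like polarizable continuum model of acetonitrile that comes to -8.3 kcal/mol. The step also has a reaction energy in electronic energy between the separate, relaxed molecules of the two sides at ωB97M-V/def2-TZVP//B3LYP-D3(BJ)/ma-def2-SVP (with p functions on hydrogen) in a conductor-like polarizable continuum model of acetonitrile that comes to -6.2 kcal/mol. The blind forecast of -4.0 kcal/mol for the reaction energy in electronic energy between the separate, relaxed molecules of the two sides at ωB97M-V/def2-TZVP//B3LYP-D3(BJ)/ma-def2-SVP (with p functions on hydrogen) in a conductor-like polarizable continuum model of acetonitrile came out 2.2 kcal/mol too high.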